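What was the forecaster's opening thought on seeing this reaction, `c1c(cc(OC)c2C([C@:4](Oc12)([CH2:3]c1ccc(cc1)O)[O:9][C:1](C)=[O:6])=O)O>>c1(ccc(/[CH:3]=[C:4]2\Oc3c(c(cc(c3)O)OC)C2=O)cc1)O.C[C:1](=[O:9])[OH:6]`? The forecaster pictured the carbonyl oxygen O6 reaching back for H3 on C3 as C4-O9 came apart. The reaction is a loss of acetic acid from an acetate.

How high should that climb be, do you think? The forecaster reasoned that the transition state would be polarized. The leaving carboxylate was expected to pull electron density away from a cation-like C4. What might help? The forecaster argued that the lone pair of the ring oxygen on C4 would help push out the acetate. That help was expected to shrink because this oxygen would also be delocalized into the aryl ring. The adjacent ketone should destabilize positive charge, and the forecaster judged that the two effects would partly cancel. What could the other carbon offer? The forecaster thought that the benzylic C3 and its electron-rich hydroxyphenyl ring would stabilize the developing charge and the new alkene. Conjugation of the new double bond with the aryl ring and the ketone should help as well. The forecaster concluded that these features should put the barrier below that of an ordinary tertiary acetate.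

Where should H3 sit? The forecaster reasoned that cleavage of the carbon-oxygen bond would be further along than proton transfer. An ion-pair-like acetate would then act as a base toward a hydrogen attached to C3. H3 was expected to sit in flight and closer to C3 than to O6 because O6 would take it fully only once the leaving group had largely departed.

Now you can turn to the calculation. OrbMol v2 (a neural network potential) provided both energies and geometries. The potential aims to copy ωB97M-V with def2-TZVPD. Each electronic energy includes a correction from a small network taught on like steps at the potential's target DFT level. For everything that comes next, the scale is gas-phase electronic energy, from the path's first minimum.

So how high is the climb? The computation finds a 43.0 kcal/mol barrier. The blind forecast of 36.0 kcal/mol for the barrier came out 7.0 kcal/mol too low. Next comes a reaction energy of 2.8 kcal/mol between the minima at either end, where the products stay together as one complex. The barrier rests on one starting conformer.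

What about the two bonds that break? You begin from C3-H3 at 1.09 Å at the path's reactant end and C4-O9 at 1.43 Å at the reactant end. How long is the carbon-oxygen bond at the transition state? The computed structure has C4-O9 measuring 2.13 Å in the transition structure. Bond orders are of Wiberg's kind, from GFN2-xTB. For the two bonds that break, you can read C4-O9 with a bond order of 0.21 in the transition state and C3-H3 with a bond order of 0.51. Around the acetate carbon C1, the computed structure shows C1-O6 with a bond order of 1.44 and O9-C1 with a bond order of 1.46. The bond that forms appears as O6-H3 with a bond order of 0.29, and the carbon pair of the new double bond as C4-C3 with a bond order of 1.27.

Now look at H3 itself. On its carbon side, the saddle point has C3-H3 at 1.26 Å at the transition state. The guess of 1.29 Å for C3-H3 came out 0.03 Å too long.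

What reference do you have for its oxygen side? In the acid, the computation yields O6-H3 at 0.97 Å in the path's last minimum. Against that reference, the optimised structure has O6-H3 measuring 1.40 Å at the transition state. The forecast of 1.35 Å for O6-H3 lay 0.05 Å too short. Electronic energies contain no zero-point energy, and a hydrogen moves in this step.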